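Exam question: what is the barrier of the step `c1cccc(Cn2c3c(cn2)c(n(c[n:8]3)/N=C/c2occc2)=O)c1.C=C[CH2:3][Br:9]>>c1nn(c2[n+:8]([CH2:3]C=C)cn(c(c12)=O)/N=C/c1ccco1)Cc1ccccc1.[Br-:9]`, and which numbers can stand for it?

N8-C3 forms and C3-Br9 breaks. In the reactants, N8 is an uncharged ring nitrogen of the substrate, bonded to two ring carbons, and C3 is the methylene carbon of the allyl bromide, bonded to Br9. In the products, N8 carries the allyl group and a formal positive charge, and Br9 stands alone as bromide with a formal negative charge. The change drawn is a substitution of halide by a pyridine-type nitrogen.

Three questions are open. How high is the saddle point? What happens to that height when the kind of energy changes? From where is it counted?

For the height itself, the zero is the separated molecules, with gas-phase electronic energy, except where stated. Both energies and geometries come from OrbMol v2 (a neural network potential). This step carries a 31.3 kcal/mol barrier in electronic energy above the separate molecules. The path was traced from one starting conformer.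

The next kind of energy on hand is free energy, with low modes treated after Grimme. In that treatment, each vibration's entropy lies between that of a harmonic oscillator and that of a free rotor, the softer the vibration the closer to the rotor, while zero-point energy and enthalpy stay harmonic. On the scale of free energy (Grimme's treatment of low modes, 298 K, 1 atm), the barrier from the separated molecules stands 14.2 kcal/mol above its value in electronic energy. The step then carries a 45.5 kcal/mol barrier in free energy above the isolated molecules.

From where is the barrier counted? The reactant side offers a second reference for the same saddle point. In electronic energy, this step carries a 36.0 kcal/mol barrier in electronic energy above the complex of the two partners. From the two partners' complex the electronic barrier is 4.7 kcal/mol higher than from the isolated molecules. In free energy, the same reference gives a 37.7 kcal/mol barrier in free energy above the complex of both partners. The potential was trained to match ωB97M-V with def2-TZVPD.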